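`C=C/[CH:3]=[CH:1]\[CH:2]=[CH:5]/[CH2:8]NC(C)=O>>C=C[CH2:3]/[CH:1]=[CH:2]\[CH:5]=[CH:8]\NC(C)=O`

`C=C/[CH:3]=[CH:1]\[CH:2]=[CH:5]/[CH2:8]C1CCC1>>C=C[CH2:3]/[CH:1]=[CH:2]\[CH:5]=[CH:8]\C1CCC1`

The two reactions drawn here belong to one class: read from left to right, each is a [1,5]-sigmatropic hydrogen shift.

The acetamido member and the cyclobutyl member share one carbon skeleton: an open chain of seven carbons with three conjugated double bonds. A terminal vinyl group stands on C3, the double bond C1-C3 is joined through the single bond C2-C1 to the double bond C5-C2, and C5 carries the saturated carbon C8, which bears H8. In both reactions H8 passes from C8 to C3 across the span C8, C5, C2, C1, C3: H8-C3 forms and H8-C8 breaks. C1-C3 drops to a single bond, and C5-C2 drops to a single bond. C2-C1 rises to a double bond, and C8-C5 rises to a double bond.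

The one group that is changed sits on C8 itself, the atom that loses its bond to H8. In the acetamido member it is the acetamido group, joined to C8 through its nitrogen. In the cyclobutyl member it is the cyclobutyl group, joined to C8 through a ring carbon. That group is a saturated ring of four carbons. In each product C3 is a methylene carbon between the vinyl group and a diene made of C1, C2, C5 and C8, and the changed group stands on C8, at the end of that diene.

Two barriers that lie 1.0 kcal/mol or less apart count as too close to call; the zero of both barriers is the reactant at its lowest located minimum; electronic energy and the level B3LYP-D3(BJ)/def2-SVP apply to every barrier here; one set of geometries, from the gas phase, serves both media.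

The acetamido member comes to a barrier of 35.6 kcal/mol in the gas phase, the cyclobutyl member to one of 39.7 kcal/mol; between the two lies a gap of 4.1 kcal/mol, the acetamido member being the lower.

In a conductor-like polarizable continuum model of acetonitrile the barrier is 36.8 kcal/mol for the acetamido member and 40.6 kcal/mol for the cyclobutyl member; the acetamido member's is the lower by 3.8 kcal/mol.

Between the gas phase and the conductor-like model of acetonitrile the two barriers move by +1.2 kcal/mol (the acetamido member) and +0.9 kcal/mol (the cyclobutyl member); taken as the cyclobutyl member's barrier less the acetamido member's, the gap is +4.1 kcal/mol in the gas phase and +3.8 kcal/mol in the conductor-like model of acetonitrile, a move of 0.3 kcal/mol.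

Taking the counted pairs of the class together, 243 pairs of 139 reactions, the median size of a barrier's move is 0.6 kcal/mol, that of a gap's move 0.1 kcal/mol; 0.4 kcal/mol or less is the move of eight gaps in ten; 113 of the pairs have a gap that is called in the gas phase: in the conductor-like model of acetonitrile the order is kept in 105 of these, turned round in none and too close to call in 8; this pair is among those counted.

Where a further pair of the class comes in, the gap in the gas phase carries over to the conductor-like model of acetonitrile as it is, within 0.4 kcal/mol in eight cases of ten; against a gap's 0.1 kcal/mol, a barrier's own median move is 0.6 kcal/mol: twice as much or more; the 0.4 kcal/mol comes from the spread of the gaps' moves and says nothing of the error of the continuum model.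

With 0.3 kcal/mol, the move of this pair's gap lies within the allowance of 0.4 kcal/mol; the order of the two holds, with the acetamido member the lower in the gas phase as in the conductor-like model of acetonitrile.

How often such an estimate holds was counted on some computed cases of the class; for further cases it may hold less often.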